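We put the step on the board, `C/[CH:4]=[CH:5]/[CH:8]=[CH:1]\[C:7](C)=[C:9]=O>>C[C@H:4]1[CH:5]=[CH:8][CH:1]=[C:7](C)[C:9]1=O`, and we begin with the bonds. C9-C4 forms, and that closes the ring. Around the ring the drawing rearranges: C9-C7 drops to a single bond, C5-C4 drops to a single bond and C1-C8 drops to a single bond, while C7-C1 rises to a double bond and C8-C5 rises to a double bond. Nothing breaks outright, and the ketene carbon C9 ends up as the ring's carbonyl carbon.

The step drawn here, read from left to right, is a six-electron ring closure of a dienylketene to a cyclohexa-2,4-dienone.

So we ask how high the barrier is. But which number do we mean when we say "the barrier"? How far does it move as we change the kind of energy? And from which point on the path do we start counting?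

We settle a convention: energies are given in electronic energy at ωB97M-V/def2-TZVP//B3LYP-D3(BJ)/def2-SVP in the gas phase, unless something else is named, and a barrier is counted from the reactant at its lowest located minimum.

On that footing the calculation gives an 11.1 kcal/mol barrier in electronic energy above the reactant at its lowest located minimum at ωB97M-V/def2-TZVP//B3LYP-D3(BJ)/def2-SVP in the gas phase. That is our reference, and now we walk through the kinds of energy one at a time.

Zero-point energy comes in next. The saddle point then carries a 10.8 kcal/mol barrier in electronic energy with zero-point energy above the reactant at its lowest located minimum at ωB97M-V/def2-TZVP//B3LYP-D3(BJ)/def2-SVP in the gas phase. As a shift, going from electronic energy to electronic energy with zero-point energy at B3LYP-D3(BJ)/def2-SVP in the gas phase moves the barrier, counted from the reactant at its lowest located minimum, by 0.3 kcal/mol, which counts as about the same.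

Then we turn to enthalpy. Here we write down a 10.1 kcal/mol barrier in enthalpy above the reactant at its lowest located minimum at ωB97M-V/def2-TZVP//B3LYP-D3(BJ)/def2-SVP in the gas phase. The shift reads like this: going from electronic energy to enthalpy at B3LYP-D3(BJ)/def2-SVP in the gas phase moves the barrier, counted from the reactant at its lowest located minimum, by 1.0 kcal/mol, which counts as about the same.

Free energy is the next line on the board. We now have a 12.7 kcal/mol barrier in free energy (harmonic, 1 atm) above the reactant at its lowest located minimum at ωB97M-V/def2-TZVP//B3LYP-D3(BJ)/def2-SVP in the gas phase. Put as a shift, going from electronic energy to free energy (harmonic, 1 atm) at B3LYP-D3(BJ)/def2-SVP in the gas phase raises the barrier, counted from the reactant at its lowest located minimum, by 1.6 kcal/mol.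

The low modes need a word. The treatment after Grimme places each vibration's entropy between that of a harmonic oscillator and that of a free rotor, closer to the rotor the softer the vibration, and it leaves zero-point energy and enthalpy harmonic. With it we arrive at a 12.1 kcal/mol barrier in free energy (low modes after Grimme, 1 atm) above the reactant at its lowest located minimum at ωB97M-V/def2-TZVP//B3LYP-D3(BJ)/def2-SVP in the gas phase. As a shift, going from electronic energy to free energy (low modes after Grimme, 1 atm) at B3LYP-D3(BJ)/def2-SVP in the gas phase moves the barrier, counted from the reactant at its lowest located minimum, by 1.0 kcal/mol, which counts as about the same.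

That leaves the standard state, so we change it and write both free energies again. The harmonic treatment gives a 12.7 kcal/mol barrier in free energy (harmonic, 1 M) above the reactant at its lowest located minimum at ωB97M-V/def2-TZVP//B3LYP-D3(BJ)/def2-SVP in the gas phase. The Grimme treatment gives a 12.1 kcal/mol barrier in free energy (low modes after Grimme, 1 M) above the reactant at its lowest located minimum at ωB97M-V/def2-TZVP//B3LYP-D3(BJ)/def2-SVP in the gas phase.

Now the starting point. This is one molecule closing on itself, so there are no partners to separate. Every count so far begins at the reactant's lowest minimum, yet the path has a minimum of its own at its reactant end. From that second zero we read an 8.9 kcal/mol barrier in electronic energy above the minimum at the reactant end of the path at ωB97M-V/def2-TZVP//B3LYP-D3(BJ)/def2-SVP in the gas phase.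

Where does the step lead?

We also record a reaction energy in electronic energy between the minima at the two ends of the path at B3LYP-D3(BJ)/def2-SVP in the gas phase that comes to -31.6 kcal/mol.

The step ends with a reaction energy in electronic energy between the minima at the two ends of the path at ωB97M-V/def2-TZVP//B3LYP-D3(BJ)/def2-SVP in the gas phase that comes to -31.9 kcal/mol.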